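`COC(=O)C[C:7]#[N+:1][S-:9].C[C:6](C=O)=[CH2:4]`

Start with what hangs on the reacting atoms. In every member the alkene partner is `[CH2:4]=[C:6](C)C=O`: C4 is a bare methylene end, and C6 carries a methyl group and an aldehyde group. The other partner is a chain of three atoms, C7, N1 and S9, drawn with a plus charge on N1 and a minus charge on S9. C7 carries the one group that changes from member to member. Written out for the (methoxycarbonyl)methyl member, the reaction is `COC(=O)C[C:7]#[N+:1][S-:9].C[C:6](C=O)=[CH2:4]>>COC(=O)C[C:7]1=[N:1][S:9][C@:6](C)(C=O)[CH2:4]1`. Two bonds form, C7-C4 and S9-C6. C4-C6 drops to a single bond, and C7-N1 is drawn triple on the left and double on the right. Each product has a five-membered ring of one sulfur, one nitrogen and three carbons. C6 keeps both its methyl group and its aldehyde group, and ends up as the ring carbon joined to sulfur.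

Now the group on C7. Two members put a saturated carbon there. In `COC(=O)C[C:7]#[N+:1][S-:9]`, the (methoxycarbonyl)methyl member, a methylene group joins C7 to an ester group. In `CCC[C:7]#[N+:1][S-:9]`, the propyl member, a plain three-carbon chain sits on C7. The other two put a benzene ring on C7, each with one halogen. In `[S-:9][N+:1]#[C:7]c1ccc(Cl)cc1`, the 4-chlorophenyl member, the chlorine stands on the ring carbon opposite the one bonded to C7. In `Fc1ccccc1[C:7]#[N+:1][S-:9]`, the 2-fluorophenyl member, the fluorine stands on the ring carbon right next to the one bonded to C7. Nothing changes at N1, at S9 or on the alkene, and every variation sits on the carbon end of the three-atom chain.

From the structures alone, the forecaster reasoned that the aldehyde would leave the alkene short of electrons, and that the filled orbital of the three-atom chain would feed into the empty orbital of the alkene. It reasoned that any group putting electrons on C7 and S9 should ease the addition, and that any group draining them or steadying the straight reactant should make it harder. The forecaster expected that propyl would give the lowest barrier, since a plain alkyl group would push electrons toward C7 and would have no conjugation to give up in bending. The forecaster thought that the two aryl rings would lose conjugation as the chain bends, and that their halogens would drain electrons as well. The 4-chlorophenyl member should come next, with its chlorine pulling only mildly from the far side of the ring. The 2-fluorophenyl member should stand a little above that, with its fluorine pulling electrons from right beside C7. The (methoxycarbonyl)methyl member was expected to have the highest barrier, since its ester should pull the filled orbital down and should offer no conjugation in return.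

Time to put energies on the four. What follows is electronic energy at ωB97M-V/def2-TZVP on geometries from B3LYP-D3(BJ)/def2-SVP in the gas phase wherever nothing else is named, with each barrier counted from the separated molecules. Now the barriers themselves. The blind forecast that the barriers would rise in the order the propyl member, the 4-chlorophenyl member, the 2-fluorophenyl member and the (methoxycarbonyl)methyl member stays open: the calculation does not settle it: in rising order of the barrier in electronic energy above the separated molecules at ωB97M-V/def2-TZVP//B3LYP-D3(BJ)/def2-SVP in the gas phase: the (methoxycarbonyl)methyl member, 7.5 kcal/mol, and the propyl member, 8.0 kcal/mol, and the 4-chlorophenyl member, 8.2 kcal/mol, and the 2-fluorophenyl member, 8.4 kcal/mol, about the same. The four barriers span a range of 0.9 kcal/mol between the lowest and the highest value of the barrier in electronic energy above the separated molecules at ωB97M-V/def2-TZVP//B3LYP-D3(BJ)/def2-SVP in the gas phase in the series.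

What about the energy of the whole change, from the separated partners to the finished ring? In rising order of the reaction energy in electronic energy between the separate, relaxed molecules of the two sides at ωB97M-V/def2-TZVP//B3LYP-D3(BJ)/def2-SVP in the gas phase: the (methoxycarbonyl)methyl member, -52.3 kcal/mol; the 2-fluorophenyl member, -49.7 kcal/mol, and the 4-chlorophenyl member, -49.7 kcal/mol, about the same; the propyl member, -47.9 kcal/mol.

How far have the new bonds come by the saddle point? The bond orders are of Wiberg's kind, in the IAO basis and the charges are IAO charges, at B3LYP-D3(BJ)/def2-SVP. The transition state is early in all four members. C7-C4 has covered 29% of the way to its product bond order at the transition state of the (methoxycarbonyl)methyl member, while S9-C6 has covered 17% of the way to its product bond order. Then C7-C4 has covered 28% of the way to its product bond order at the transition state of the propyl member, and S9-C6 has covered 17% of the way to its product bond order. On the aryl side, C7-C4 has covered 28% of the way to its product bond order at the transition state of the 4-chlorophenyl member, and S9-C6 has covered 17% of the way to its product bond order. The ring with the fluorine gives the remaining pair: C7-C4 has covered 29% of the way to its product bond order at the transition state of the 2-fluorophenyl member, and S9-C6 has covered 18% of the way to its product bond order.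

Now the charges at the transition state, read across the members, beginning at the sulfur end of the chain. The two members with a saturated carbon on C7 have S9 with a charge of 0.04 e at the transition state of the (methoxycarbonyl)methyl member and S9 with a charge of 0.01 e at the transition state of the propyl member. The two members with a ring on C7 have S9 with a charge of 0.05 e at the transition state of the 4-chlorophenyl member and S9 with a charge of 0.07 e at the transition state of the 2-fluorophenyl member. Then the carbon end, where the group itself is attached. The saturated pair shows C7 with a charge of 0.13 e at the transition state of the (methoxycarbonyl)methyl member and C7 with a charge of 0.14 e at the transition state of the propyl member. The ring pair shows C7 with a charge of 0.12 e at the transition state of the 4-chlorophenyl member and C7 with a charge of 0.12 e at the transition state of the 2-fluorophenyl member.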